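In `C[C:2](=[CH2:8])[C:5](CC#N)=[N+:7]=[N-:6]>>C[C:2]1=[C:5](CC#N)[N:7]=[N:6][CH2:8]1`, a methyl group sits on C2 and a cyanomethyl group on C5, the latter being a methylene carbon that bears the cyano group. As drawn, from left to right, this step is a 1,5-electrocyclisation of a vinyldiazo compound to a 3H-pyrazole. On the left stands one open-chain molecule, `[CH2:8]=[C:2](C)[C:5](CC#N)=[N+:7]=[N-:6]`, in which C8 is the methylene end of the carbon-carbon double bond to C2. The diazo group starts at C5 and runs through N7, which bears the formal positive charge, to N6, which bears the formal negative charge. On the right stands one cyclic molecule, `C[C:2]1=[C:5](CC#N)[N:7]=[N:6][CH2:8]1`, a five-membered ring that carries no formal charges. The one new bond is C8-N6, which joins the methylene end to the terminal nitrogen and closes the ring. C8-C2 drops to a single bond, and C2-C5 rises to a double bond. The link between C5 and N7, drawn double in the diazo group, is drawn single in the product. No bond between two atoms is gone on the product side. The two reaction energies told here are taken between the reactant and the product, each at its lowest located minimum, as the product side's energy less the reactant side's; in this class one molecule becomes another; energies, geometries and harmonic frequencies alike come from B3LYP-D3(BJ)/def2-SVP, gas phase; free energies are for ideal gases at 298.15 K, each species at 1 atm. This step's reaction energy: -10.2 kcal/mol in electronic energy, -9.1 kcal/mol in free energy; the correction is +1.1 kcal/mol. +0.7 kcal/mol is the entropy term by itself: with the count of molecules unchanged, translation carries over and rotation nearly so; the rest of the correction, +0.4 kcal/mol, is zero-point energy and thermal enthalpy. For the 14,077 computed steps of whatever class in which one molecule becomes another, the largest with 26 non-hydrogen atoms, the median of the corrections is 0.0 kcal/mol and four in five fall between -1.7 kcal/mol and +2.8 kcal/mol; where no class is known, nothing is added to the electronic reaction energy; keep a margin of 2.8 kcal/mol. For the 97 steps counted in this class alone the correction has a median of +1.8 kcal/mol and spans +1.0 kcal/mol to +2.4 kcal/mol in four cases of five; the step told here stands inside that range. With the class known, add 1.8 kcal/mol to a further step's electronic reaction energy to get the one in free energy, with a margin of 0.8 kcal/mol, as far as that range reaches from the median; neither margin says how accurate a reaction energy is at this level: each measures the spread of the correction. Worked on this step, the rule by the count of molecules keeps -10.2 kcal/mol; computed: -9.1 kcal/mol; 1.1 kcal/mol apart, inside the count's margin of 2.8 kcal/mol. With the class known, -10.2 kcal/mol plus 1.8 kcal/mol comes to -8.4 kcal/mol, which leaves 0.7 kcal/mol to the computed -9.1 kcal/mol, inside the class's margin of 0.8 kcal/mol; the nearer estimate is the class's.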